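`[CH3:1][C:4]#[N:9].C=[C:10](C)[CH2:3][OH:5]`

Eight atoms make up the ring in which everything happens here: C1, H1, C10, C3, O5, H5, N9 and C4, closing back on C1. They come from two molecules, acetonitrile `[CH3:1][C:4]#[N:9]` and methallyl alcohol `C=[C:10](C)[CH2:3][OH:5]`. The nitrile brings its methyl carbon C1 with the hydrogen H1, the cyano carbon C4 and the nitrogen N9. The alcohol brings the substituted alkene carbon C10, the methylene carbon C3, the oxygen O5 and the hydroxyl hydrogen H5.

The products are formaldehyde `[CH2:3]=[O:5]`, propene `C=[CH:10]C` and the ketenimine `[CH2:1]=[C:4]=[NH:9]`. Reading reactants against products gives the list of changes. C1-H1 breaks and C10-H1 forms, which moves H1 from the nitrile to the alkene carbon. O5-H5 breaks and H5-N9 forms, which moves H5 from the oxygen to the nitrogen. C3-C10 breaks, and that releases the formaldehyde unit. Around these, C3-O5 rises to a double bond, C1-C4 rises to a double bond, and C4-N9 drops to a double bond.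

Two hydrogens travel and one carbon-carbon bond is cut, all in one ring. Do the two hydrogen transfers happen at once, or one after the other? Where on the path does the top of the hill lie? How high is it?

Two conventions are needed for what comes next: by bond order is meant the Wiberg bond order in the IAO basis, by charge the IAO charge. Also, the level is B3LYP-D3(BJ)/def2-SVP in the gas phase and the energies are given in electronic energy, unless something else is named; a barrier is counted from the complex of the two partners.

The place to look is the middle of the path, at each hydrogen and its two neighbours, and at the distance between C3 and C10: at 49% of the stretch of the path in which the bonds change the electronic energy at B3LYP-D3(BJ)/def2-SVP in the gas phase is 76.6 kcal/mol above the complex of the two partners, with C10-H1 at 1.24 Å (bond order 0.63), H5-N9 at 1.56 Å (0.20), C1-H1 at 1.76 Å (0.26), O5-H5 at 1.02 Å (0.64), C3-C10 at 2.01 Å (0.49).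

On the sequence of the two transfers, the calculation finds that along the path C10-H1 changes before H5-N9. Within each transfer the old bond and the new one can be asked about as a pair. For H1, along the path C1-H1 and C10-H1 change together. For H5, along the path O5-H5 and H5-N9 change together.

As for the location of the top, the transition state comes at 57% of the stretch of the path in which the bonds change. The height of the hill comes out as a barrier of 77.6 kcal/mol in electronic energy above the complex of the two partners at B3LYP-D3(BJ)/def2-SVP in the gas phase. Energies recomputed on the same geometries give a barrier of 88.5 kcal/mol in electronic energy above the complex of the two partners at ωB97M-V/def2-TZVP//B3LYP-D3(BJ)/def2-SVP in the gas phase.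

What remains is the product end, where the thing to check is whether the three fragments have come apart and where both hydrogens now sit: at 98% of the stretch of the path in which the bonds change the electronic energy at B3LYP-D3(BJ)/def2-SVP in the gas phase is 55.7 kcal/mol above the complex of the two partners, with C10-H1 at 1.10 Å (bond order 0.88), H5-N9 at 1.05 Å (0.77), C1-H1 at 2.09 Å (0.04), O5-H5 at 1.66 Å (0.11), C3-C10 at 2.37 Å (0.09).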